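Shown `[H]/N=[C:3](\N)[O:2]O.C[CH:5]=[CH2:6]>>[H]/N=[C:3](\N)[C@@H:5](C)[CH2:6][O:2]O`, the forecaster thought of an alkene inserting into a single bond. Before we follow that thought, let us take the pen and read the drawing slowly, atom by atom. C3 carries two nitrogens and the oxygen O2, and O2 in turn carries the hydroxyl oxygen of the hydroperoxy group. Partner A is `[H]/N=[C:3](\N)[O:2]O`, which bears O2 and C3, and partner B is `[CH2:6]=[CH:5]C`, which bears C5 and C6. In partner B, C5 carries the methyl group and C6 is the methylene end. Comparing the two sides of the arrow, we see that C5-C3 forms, C6-O2 forms and C3-O2 breaks, while C5-C6 drops to a single bond.

Now back to the forecaster. The forecaster reasoned that all three changes would run through one cyclic arrangement of C3, O2, C6 and C5. It reasoned that a four-membered arrangement of this kind would be orbitally disfavored. That penalty should weigh on the barrier, and the groups on the reacting atoms should soften it only slightly. The forecaster reasoned that the two nitrogens on C3 could stabilize partial positive charge on that carbon as the oxygen leaves. The hydroperoxy oxygen should be a reasonable leaving group. It reasoned that C3-O2 could therefore stretch well beyond a normal single bond. The forecaster expected C5-C3 to be longer still at the saddle point, since the new bond would lag the cleavage. The forecaster judged that bond making and bond breaking would stand at comparable stages. It concluded that the transition state should lie central between reactant and product.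

Let us now turn to the calculation and take the geometry to begin with. The search ends at a saddle point with a single imaginary frequency of 642i cm-1, and the path runs in one stage. The imaginary mode tells us where the motion lies. C5-C3 makes up 54% of the stretching of the three forming and breaking bonds in the imaginary mode. C6-O2 makes up 30% of the stretching of the three forming and breaking bonds in the imaginary mode, and C3-O2 makes up 16% of the stretching of the three forming and breaking bonds in the imaginary mode.

We can go through the bonds one at a time, beginning with the one that is cut. The optimised structure has C3-O2 at 1.36 Å at the reactant end of the path and C3-O2 at 1.60 Å at the transition state. The forecast of 2.05 Å for C3-O2 came out 0.45 Å too long. Now we look at the new bond between the two carbons: the path ends with C5-C3 at 1.52 Å at the product end of the path, and the saddle point has C5-C3 at 2.01 Å at the transition state. The forecast of 2.15 Å for C5-C3 came out 0.14 Å too long, which counts as a hit. The new bond to oxygen completes the set, with C6-O2 at 1.41 Å at the product end of the path and C6-O2 at 1.87 Å at the transition state. C6-O2 at the transition state, 1.87 Å, is longer than C3-O2, 1.60 Å.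

The lengths are on the board, and now we add a measure of bonding itself: the bond orders are of Wiberg's kind, in the IAO basis and the charges are IAO charges, at B3LYP-D3(BJ)/def2-SVP. The bond order of C5-C3 at the transition state, 0.43, and that of C6-O2, 0.43, are about the same. Beside these we write C3-O2 with a bond order of 0.66 at the transition state and C5-C6 with a bond order of 1.31. Let us write the progress beside each bond. C5-C3 has covered 44% of the way to its product bond order, and C6-O2 has covered 43% of the way to its product bond order. C3-O2 has covered 37% of the way to its product bond order. By this measure, the guess that C5-C3 would lag the cleavage does not hold. The three forming and breaking bonds have made 41% of their change in bond order on average. The same structure has a synchronicity of 0.95 at the transition state. Turning to the look of the transition state, the blind forecast that the transition state would be central holds: the saddle point is central.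

We still have the two alkene carbons to look at, each with its charge at both places on the path. For the methylene end we see -0.29 e on C6 at the reactant end of the path and -0.08 e on C6 at the transition state. For the carbon with the methyl group we see -0.12 e on C5 at the reactant end of the path and -0.22 e on C5 at the transition state. The separated partners have frontier orbitals of their own, so let us note them too. Partner A has the HOMO of partner A at -6.8 eV at B3LYP-D3(BJ)/def2-SVP and the LUMO of partner A at 0.5 eV at B3LYP-D3(BJ)/def2-SVP. Partner B has the HOMO of partner B at -7.0 eV at B3LYP-D3(BJ)/def2-SVP and the LUMO of partner B at 0.4 eV at B3LYP-D3(BJ)/def2-SVP. Across the pair we read a gap of 7.3 eV from the HOMO of partner A to the LUMO of partner B at B3LYP-D3(BJ)/def2-SVP and a gap of 7.5 eV from the HOMO of partner B to the LUMO of partner A at B3LYP-D3(BJ)/def2-SVP.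

That leaves the cost of the climb, and we should agree on our terms before we write it down. Unless something else is named, an energy here is an electronic energy at ωB97M-V/def2-TZVP on geometries from B3LYP-D3(BJ)/def2-SVP in the gas phase, and a barrier is counted from the separated molecules. The partners have to change shape to reach the saddle point, and we can price that for each one. The electronic distortion energy of partner B at B3LYP-D3(BJ)/def2-SVP in the gas phase, 12.6 kcal/mol, is smaller than that of partner A, 41.0 kcal/mol. The 41.0 kcal/mol of electronic energy to distort partner A, the 12.6 kcal/mol of electronic energy to distort partner B and the electronic interaction energy of 2.8 kcal/mol between them add up to the barrier of 56.4 kcal/mol in electronic energy above the separated molecules at B3LYP-D3(BJ)/def2-SVP in the gas phase. Last on our board stands a 62.6 kcal/mol barrier in electronic energy above the separated molecules at ωB97M-V/def2-TZVP//B3LYP-D3(BJ)/def2-SVP in the gas phase. The blind forecast of 62.0 kcal/mol for the barrier in electronic energy above the separated molecules at ωB97M-V/def2-TZVP//B3LYP-D3(BJ)/def2-SVP in the gas phase came out 0.6 kcal/mol too low, which counts as a hit.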